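Student: Acetaldehyde and isobutene can combine in three ways here; what does each channel do to the bonds, and how high is each barrier?

Tutor: Look at the drawn structures. The aldehyde `C[CH:6]=[O:1]` has a carbonyl carbon C6 that bears one methyl group and one hydrogen, and it is doubly bonded to O1. The alkene `C[C:5](=[CH2:7])[CH3:3]` has a methylene end, C7, and a carbon C5 that bears two methyl groups. One of those methyl carbons is C3, and one of its hydrogens is H3.

Now the fork. In channel 3, `C[CH:6]=[O:1].C[C:5](=[CH2:7])[CH3:3]>>C[CH2:6][O:1][CH2:7][C:5](C)=[CH2:3]`, the bond H3-C6 forms, C7-O1 forms and C3-H3 breaks. C3-C5 rises to a double bond, while C5-C7 and C6-O1 each drop to a single bond. The reacting atoms form a ring of six atoms at the saddle point, and the product is the open ether `C=C(C)COCC`. In channel 1, `C[CH:6]=[O:1].C[C:5](C)=[CH2:7]>>C[CH:6]1[O:1][CH2:7][C:5]1(C)C`, C5-C6 forms and C7-O1 forms, which closes a ring of four atoms, `CC1OCC1(C)C`. In channel 2, `C[CH:6]=[O:1].C[C:5](C)=[CH2:7]>>C[CH:6]1[O:1][C:5](C)(C)[CH2:7]1`, the alkene is turned round: C7-C6 forms and C5-O1 forms, giving `CC1CC(C)(C)O1`.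

What would one expect from the structures alone? The forecaster reasoned that the two four-membered closures could not make both new bonds evenly, so that one alkene carbon would carry positive character. It reasoned that the two methyl groups should make C5 the carbon suited to carry that charge. In channel 2 the charge would sit on C5, and oxygen would close onto it. In channel 1 the charge would be forced onto C7, and the forecaster thought that the barrier should suffer for it. The forecaster judged that the six-membered arrangement of channel 3 would let the bonds change smoothly, and it expected no great separation of charge there.

Now the saddle points, one picture each. A word on the measure used: the bond orders are of Wiberg's kind, in the IAO basis, at B3LYP-D3(BJ)/def2-SVP on the data set's geometries. For channel 3 the calculation gives 1.30 Å for H3-C6 and 1.97 Å for C7-O1 and 1.46 Å for C3-H3 at the transition state of channel 3. On the hydrogen between its two carbons: at the transition state of channel 3, C3-H3 and H3-C6 are about equally far along. For the new bond to oxygen, C7-O1 has made 45% of its change in bond order at the transition state of channel 3. For channel 1 the calculation gives 1.96 Å for C5-C6 and 2.05 Å for C7-O1 at the transition state of channel 1. There C5-C6 has made 47% of its change in bond order, and C7-O1 has made 37% of its change in bond order. For channel 2 the calculation gives 1.74 Å for C7-C6 and 2.29 Å for C5-O1 at the transition state of channel 2. On its two new bonds: C7-C6 is further along than C5-O1 at the transition state of channel 2. Across the set, the transition state is central in all three channels.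

Next the energies, and their convention: what follows is electronic energy at B3LYP-D3/TZVP in the gas phase wherever nothing else is named, with each barrier counted from the separate reactants, each as the data set optimised it on its own. The energies are the RGD1 data set's own, at B3LYP-D3/TZVP; the set assigned each saddle point to its reaction with a trained classifier and reports no path followed from any of them at a DFT level; bond orders and charges are ours, at B3LYP-D3(BJ)/def2-SVP on the data set's geometries. On the barriers of the three channels: the blind forecast that the barriers would rise in the order channel 3, channel 2 and channel 1 holds: in rising order of the barrier in electronic energy at B3LYP-D3/TZVP in the gas phase (above the separate reactants, each as the data set optimised it on its own): channel 3, 43.2 kcal/mol; channel 2, 47.4 kcal/mol; channel 1, 61.0 kcal/mol. For the two sides of each reaction the calculation gives, in rising order of the reaction energy in electronic energy at B3LYP-D3/TZVP in the gas phase (between the molecules of the two sides, each as the data set optimised it on its own): channel 2, -4.7 kcal/mol; channel 3, 0.7 kcal/mol, and channel 1, 1.0 kcal/mol, about the same.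

What can be said of the outcome? By the calculation, the barrier in electronic energy at B3LYP-D3/TZVP in the gas phase (above the separate reactants, each as the data set optimised it on its own) of channel 3 lies 4.2 kcal/mol below that of channel 2. No winner is named among these channels: the data set holds further channels from this reactant that are not told here.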